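`N#C/[CH:3]=[CH:6]/[CH:2]=[CH2:5].CC(C)[CH:9]=[O:1]>>CC(C)[C@@H:9]1[C@@H:3](C#N)[CH:6]=[CH:2][CH2:5][O:1]1`

`[CH2:3]=[CH:6][CH:2]=[CH2:5].CC(C)[CH:9]=[O:1]>>CC(C)[C@H:9]1[CH2:3][CH:6]=[CH:2][CH2:5][O:1]1`

Each of the two reactions drawn here, read from left to right, is a hetero-Diels-Alder reaction of a diene with a heterodienophile.

Both the cyano member and the hydrogen member use the same aldehyde, whose carbonyl carbon C9 carries an isopropyl group and one hydrogen and whose carbonyl oxygen is O1. In both, the second molecule is an open-chain diene whose four carbons run C3, C6, C2, C5, with double bonds between C3 and C6 and between C2 and C5. Two bonds form in each reaction: C3-C9 forms and C5-O1 forms. No bond breaks outright. C3-C6 drops to a single bond, C2-C5 drops to a single bond, and C9-O1 drops to a single bond, while C6-C2 rises to a double bond. The one group that is changed stands on C3, an atom that gains a bond. In the cyano member, C3 carries a cyano group and one hydrogen, on a trans double bond. In the hydrogen member, the diene is butadiene and C3 is a methylene end. Each product has a six-membered ring of O1, C5, C2, C6, C3 and C9, with the isopropyl group on C9. The cyano member's product keeps its cyano group on C3, next to C9 in the ring.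

All barriers here come from one level, B3LYP-D3(BJ)/def2-SVP, in the gas phase; one set of geometries, from B3LYP-D3(BJ)/def2-SVP, serves both kinds of energy, and the harmonic frequencies come from there too; at 1.0 kcal/mol or less a gap counts as too close to call; either member's barrier starts from the separated molecules; for the free energies every molecule counts as an ideal gas at 1 atm and 298.15 K; from two separated molecules a barrier in free energy also counts the free motion that is lost when the two move as one at the saddle point, which the electronic energy leaves out. Each member's transition state is the exo one; the endo paths are not compared here.

In electronic energy the calculation gives 21.3 kcal/mol for the cyano member and 22.8 kcal/mol for the hydrogen member, a gap of 1.5 kcal/mol with the cyano member as the lower.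

The barriers in free energy are 37.1 kcal/mol for the cyano member and 38.0 kcal/mol for the hydrogen member: the two lie 0.9 kcal/mol apart, too close to call.

From electronic energy to free energy the cyano member's barrier moves by +15.8 kcal/mol and the hydrogen member's by +15.2 kcal/mol; with its sign, as the hydrogen member's barrier less the cyano member's, the gap reads +1.5 kcal/mol and then +0.9 kcal/mol: a move of 0.6 kcal/mol.

With 509 pairs of 516 reactions of this class counted, the same change of the kind of energy moves a barrier by 15.2 kcal/mol in the median and a pair's gap by 0.4 kcal/mol, sizes without sign; eight of ten gaps move by 0.7 kcal/mol or less; counted over the 357 pairs whose gap is called in electronic energy: the same order in free energy in 325, the other order in none, too close to call in 32; this pair is among those counted.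

If a further pair of this class is in question, the gap in electronic energy carries over to free energy as it is, within 0.7 kcal/mol in eight cases of ten; the barriers themselves move at least twice as far: 15.2 kcal/mol in the median against 0.4 kcal/mol; these numbers leave aside how near the harmonic treatment comes to the truth.

This pair's gap moves by 0.6 kcal/mol, within the allowance of 0.7 kcal/mol; and the order that is called in electronic energy cannot be called in free energy.

How often such an estimate holds was counted on some computed cases of the class; for further cases it may hold less often.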